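`COC(=O)[CH:9]=[N+:4]=[N-:5].C[C:7](C)=[N:2]C(F)(F)F`

The ring comes first, so I name it. Five atoms make it up: C9, N4, N5, N2 and C7. Here is the step as drawn: `COC(=O)[CH:9]=[N+:4]=[N-:5].C[C:7](C)=[N:2]C(F)(F)F>>COC(=O)[C@@H:9]1[N:4]=[N:5][N:2](C(F)(F)F)[C:7]1(C)C`. As drawn, from left to right, this step is a 1,3-dipolar cycloaddition of a diazo compound to an imine.

Now I read the left side, atom by atom. C9 carries the ester group and one hydrogen, and it is bonded to N4. N4 is the middle atom of the diazo unit, and N5 is its terminal nitrogen. That gives me three ring atoms from one molecule. C7 carries two methyl groups and is double-bonded to N2. N2 carries the trifluoromethyl group. That gives me the other two ring atoms.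

Now the right side. C9 is bonded to C7, and N5 is bonded to N2, so the ring is closed. Two bonds form: C9-C7 and N5-N2. C9-N4 drops to a single bond. C7-N2 drops to a single bond. C7 still carries its two methyl groups, N2 its trifluoromethyl group, and C9 its ester group and hydrogen. The ester carbonyl on C9 is s-trans at the transition state: its oxygen stands on the side of its bond to C9 away from the double bond C9-N4.

The map is settled. I want numbers now, and I fix their meaning. What follows is electronic energy at B3LYP-D3(BJ)/def2-SVP in the gas phase wherever nothing else is named, with each barrier counted from the complex of the two partners. The charges are IAO charges and the bond orders are of Wiberg's kind, in the IAO basis.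

I start with the two new bonds, C9-C7 and N5-N2. In the calculation, at 26% of the stretch of the path in which the bonds change the electronic energy at B3LYP-D3(BJ)/def2-SVP in the gas phase is 23.8 kcal/mol above the complex of the two partners, with C9-C7 at 2.24 Å (bond order 0.25), N5-N2 at 2.31 Å (0.14).

What is the height of the saddle point on this path? The climb comes out as a barrier in electronic energy above the complex of the two partners at B3LYP-D3(BJ)/def2-SVP in the gas phase that comes to 28.1 kcal/mol. Right beside it the calculation has a barrier in electronic energy above the complex of the two partners at ωB97M-V/def2-TZVP//B3LYP-D3(BJ)/def2-SVP in the gas phase that comes to 28.5 kcal/mol.

I commit to that height and move on. Where does the transition state lie? The transition state lies at 42% of the stretch of the path in which the bonds change. Judged by how far the bond changes have come at the transition state, 42% on average (under 40% early, over 60% late), the transition state is central; the per cent of the stretch says where it lies on the way, which is another measure.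

I turn to the two new bonds again. Which has come further at the transition state, C9-C7 or N5-N2? C9-C7 is further along than N5-N2 at the transition state. I note that down.

Do the two bonds change together or one after the other? Along the path N5-N2 lags behind C9-C7.

Where along the stretch does each new bond reach the middle of its change? C9-C7 reaches half of its change at 40% of the stretch of the path in which the bonds change, and N5-N2 reaches half of its change at 61% of that stretch. The path runs in one stage.

I look at C9-C7 and N5-N2 once more, on the product side of the saddle point. On the computed path, at 99% of the stretch of the path in which the bonds change the electronic energy at B3LYP-D3(BJ)/def2-SVP in the gas phase is 6.1 kcal/mol above the complex of the two partners, with C9-C7 at 1.57 Å (bond order 0.94), N5-N2 at 1.48 Å (0.98). The point at 99% of that stretch is not the path's end: its energy stands 9.0 kcal/mol above the minimum at the product end of the path. For the whole path the calculation has a reaction energy in electronic energy between the minima at the two ends of the path at B3LYP-D3(BJ)/def2-SVP in the gas phase that comes to -2.9 kcal/mol.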